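`Br/[CH:6]=[CH:8]/[CH:1]=[CH2:7].COC(=O)[CH:4]=[CH2:5]>>COC(=O)[C@@H:4]1[CH2:7][CH:1]=[CH:8][C@@H:6](Br)[CH2:5]1`

`O=[N+]([O-])/[CH:6]=[CH:8]/[CH:1]=[CH2:7].COC(=O)[CH:4]=[CH2:5]>>COC(=O)[C@H:4]1[CH2:7][CH:1]=[CH:8][C@H:6]([N+](=O)[O-])[CH2:5]1`

One class holds both reactions shown: taken from left to right as drawn, either one is a Diels-Alder reaction.

The bromo member and the nitro member have the same second molecule on the left-hand side: an alkene whose carbon C4 carries a methyl ester group and whose carbon C5 is a methylene end. The other molecule on that side is, in each case, a diene with its four carbons in the order C7, C1, C8, C6, drawn with double bonds C7-C1 and C8-C6 and a single bond C1-C8. The right-hand side of each reaction holds one molecule, a six-membered carbon ring with its atoms in the order C4, C7, C1, C8, C6, C5. Two new bonds close this ring: C7-C4 forms and C6-C5 forms. C1-C8 rises to a double bond. C7-C1 drops to a single bond, C8-C6 drops to a single bond, and C4-C5 drops to a single bond. The one group that is changed is the substituent on C6: a bromine atom in the bromo member, a nitro group in the nitro member. On the left-hand side this group is bonded to the diene's terminal carbon C6, an atom whose bonds change. On the right-hand side the group is bonded to the same atom, a ring carbon joined to C8 and C5.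

The same structures, those optimised at B3LYP-D3(BJ)/def2-SVP, are used at both levels; two reaction energies within 1.0 kcal/mol of each other are too close to call; otherwise the more negative one is named as the lower; both reaction energies are defined alike: the difference between the separate, relaxed molecules of the two sides, with the left-hand side subtracted; gas phase and electronic energy are common to the four reaction energies.

Taken at M06-2X/def2-TZVP, the reaction energy is -47.5 kcal/mol in the bromo member's case and -46.4 kcal/mol in the nitro member's; the two differ by 1.1 kcal/mol, with the bromo member the lower.

The reaction energies at ωB97M-V/def2-TZVP are -49.4 kcal/mol (the bromo member) and -48.4 kcal/mol (the nitro member): a difference of 1.0 kcal/mol, too close to call.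

The difference, the nitro member's reaction energy less the bromo member's, is itself a reaction energy: that of a formal exchange, the nitro member's reaction run forwards and the bromo member's run backwards.

Between M06-2X/def2-TZVP and ωB97M-V/def2-TZVP the shifts in reaction energy are -1.9 kcal/mol for the bromo member, -2.0 kcal/mol for the nitro member: the difference goes from +1.1 kcal/mol to +1.0 kcal/mol, a change of 0.1 kcal/mol.

In this class, where 3,579 pairs of 3,823 reactions are counted, the median shift of a reaction energy is 2.6 kcal/mol in size, the median change of a difference 0.2 kcal/mol; eight in ten differences change by 0.4 kcal/mol or less; 2,149 pairs can be ranked at M06-2X/def2-TZVP, and at ωB97M-V/def2-TZVP the ranking is unchanged in 2,058, reversed in none and lost, as too close, in 91; that count includes this pair.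

If a further pair from the class is to be judged, carry the difference at M06-2X/def2-TZVP over unchanged; eight times out of ten the difference at ωB97M-V/def2-TZVP lies within 0.4 kcal/mol of that; the ranking is kept in 2,058 of 2,149 ranked pairs; for a single reaction energy the median shift is 2.6 kcal/mol, two times the difference's 0.2 kcal/mol or more; the accuracy of either level is not what these counts test.

This pair's own difference changes by 0.1 kcal/mol between the two settings, within the rule's 0.4 kcal/mol; and a ranking is possible at M06-2X/def2-TZVP (the bromo member lower) but not at ωB97M-V/def2-TZVP.

How often such an estimate holds was counted on some computed cases of the class; for further cases it may hold less often.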